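Look at what the forecaster had in hand: the drawn structures and the list of bonds that change. What it lacked was any computed energy or length. Here is the reaction as you would see it on the board: `c1c(onc1C[N:1](CC(C)(C)CNc1nc(N)n2nc(-c3ccco3)nc2n1)CCC[CH2:3][Br:4])C>>o1cccc1-c1nc2n(c(N)nc(NCC(C[N+:1]3(Cc4cc(on4)C)[CH2:3]CCC3)(C)C)n2)n1.[Br-:4]`. As drawn, the step is a displacement of bromide by an amine of the same chain, which closes a ring.

Read the two sides for yourself. In the reactant N1 carries three carbon substituents, and one of them is a four-carbon chain ending at C3, which bears Br4. In the product N1 carries four carbon substituents and a formal positive charge, and bromide is a separate anion. N1-C3 forms and C3-Br4 breaks. The product has a five-membered ring that the reactant lacks.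

How high should the barrier be? The forecaster reasoned that a neutral molecule turning into an ion pair would find little support for its charges in the gas phase. It reasoned that a fairly basic nitrogen, a good leaving group and the tether should ease the step. It argued that the closure could not reach a linear arrangement of nitrogen, carbon and bromine (probably a mistake, as such five-membered closures usually allow a nearly linear one), and that the groups around the nitrogen should add to the cost. It judged that these effects would balance in one estimate.

And what should the two changing bonds look like at the transition state? The forecaster concluded that poorly supported charges would make the transition state late. It expected C3-Br4 to be heavily stretched. It expected N1-C3 to be fairly short but clearly longer than the finished bond. The forecaster reasoned that the tether and the need for charge stabilisation would pull the nitrogen in close.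

Now ask the calculation. Behind both energies and geometries stands OrbMol v2 (a neural network potential). A word on the energies: barriers start from the path's first minimum, as gas-phase free energy (1 atm, 298 K, Grimme's treatment of low modes).

How high is the climb, then? The computation gives a barrier that comes to 25.6 kcal/mol. The blind guess of 24.0 kcal/mol for the barrier lay 1.6 kcal/mol too low. For the step as a whole, you have a reaction energy of 9.2 kcal/mol between the path's two minima, where the products lie together as an ion pair. The path started from one initial conformer.

Turn to the bond that breaks. The optimised structures give C3-Br4 measuring 1.96 Å at the path's start and C3-Br4 measuring 2.50 Å at the saddle point. The guess of 2.55 Å for C3-Br4 turned out 0.05 Å too long. Bonds can be counted as well as measured. The Wiberg bond orders were computed with GFN2-xTB. On that count you read C3-Br4 with a bond order of 0.55 at the saddle.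

Now the bond that forms. The computed structures have N1-C3 measuring 1.53 Å in the path's last minimum. Next comes N1-C3 with a bond order of 0.29 at the transition state. You can set beside it N1-C3 measuring 2.11 Å at the transition state. The forecast of 2.02 Å for N1-C3 turned out 0.09 Å too short. By both the lengths and the bond orders, the transition state comes earlier than the forecaster expected. The potential approximates ωB97M-V in def2-TZVPD. The uphill reaction energy belongs to the gas phase. A polar solvent stabilises the ammonium and bromide ions, and there such a ring closure runs downhill.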